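`[N-:8]=[N+:6]=[O:9].c1cncc([C:5]#[CH:1])c1`

The ring of five reacting atoms, N8, N6, O9, C1 and C5, is where the bonds change in `[N-:8]=[N+:6]=[O:9].c1cncc([C:5]#[CH:1])c1>>c1cncc(-[c:5]2[n:8][n:6][o:9][cH:1]2)c1`. The step drawn here, read from left to right, is a 1,3-dipolar cycloaddition of nitrous oxide to an alkyne. On the left stand two molecules. One is nitrous oxide, `[N-:8]=[N+:6]=[O:9]`, a chain of three atoms whose ends are N8 and O9, drawn with a formal minus charge on N8 and a formal plus charge on N6. The other is `[CH:1]#[C:5]c1cccnc1`, a pyridine ring carrying a terminal alkyne, whose two carbons are C5 and C1. The pyridine ring is bonded to C5 through the ring carbon once removed from the ring nitrogen, and C1 carries the alkyne's hydrogen. On the right stands one molecule, `c1cncc(-[c:5]2[cH:1][o:9][n:6][n:8]2)c1`, with a new five-membered ring of one oxygen, two nitrogens and two carbons. Two bonds are new on this side: O9-C1 joins the oxygen end of nitrous oxide to the alkyne carbon that carries hydrogen, and N8-C5 joins the nitrogen end to the alkyne carbon that carries the pyridine ring. No link between two atoms is gone outright. C1-C5, drawn triple in the alkyne, is drawn as a ring bond in the product, and O9-N6 and N6-N8, drawn double in nitrous oxide, are drawn as ring bonds as well. The formal charges on N8 and N6 are gone on the right. A reaction energy here is the product side's energy less the reactant side's, taken between the separate, relaxed molecules of the two sides; in this class two molecules become one; the level is B3LYP-D3(BJ)/def2-SVP in the gas phase, for geometries and harmonic frequencies too. In electronic energy the reaction energy is -44.4 kcal/mol, with zero-point energy -40.8 kcal/mol: this step's correction comes to +3.6 kcal/mol. Joining two molecules into one turns part of their free motion into vibrations; each vibration holds zero-point energy even at absolute zero, and the product side carries more of that energy: the surplus is the correction. Taking every class together, over 30,156 computed steps in which two molecules become one, none larger than 28 non-hydrogen atoms, the median of the corrections is +4.5 kcal/mol and four in five fall between +3.4 kcal/mol and +5.6 kcal/mol; for a similar step of a class not counted here the rule by the count of molecules says: add 4.5 kcal/mol to its electronic reaction energy; margin 1.1 kcal/mol. That count is mostly of cycloadditions, though, and a whole class of any kind can lie outside its margin. +3.6 kcal/mol is the median correction of 119 counted steps of this one class; four in five of them lie from +3.3 kcal/mol to +3.8 kcal/mol; this step's own correction lies inside that range. The class's rule gives a further step's reaction energy with zero-point energy as its electronic reaction energy plus 3.6 kcal/mol, and its margin is 0.3 kcal/mol (how far that range reaches from its median: at least four in five of the counted steps stay within that margin); what the margin covers is the correction's spread, not the error of a reaction energy. For this step the estimate by the count of molecules is -39.9 kcal/mol, the computed value -40.8 kcal/mol: 0.9 kcal/mol away, inside the count's margin of 1.1 kcal/mol. The class's rule on this step: -44.4 kcal/mol plus 3.6 kcal/mol gives -40.8 kcal/mol, which is the computed value to the tenth; on this step the class's rule is the closer of the two.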